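The azide `N#CC[N:7]=[N+:6]=[N-:4]` carries a cyanomethyl group on N7, the nitrogen at its substituted end, with N6 in the middle of the chain and N4 at its open end. In the alkene `CC(=O)[C:9](C)=[CH2:2]`, C9 bears a methyl group and an acetyl group, and C2 is a methylene end; the carbonyl carbon of the acetyl group is bonded directly to C9. The product is `CC(=O)[C@:9]1(C)[N:7](CC#N)[N:6]=[N:4][CH2:2]1`. As drawn, from left to right, this step is a 1,3-dipolar cycloaddition of an azide to an alkene. C9, N7, N6, N4 and C2 make up a ring of five atoms on the product side. Two new bonds close it: N7-C9 joins the substituted nitrogen to the carbon bearing the methyl and acetyl groups, and N4-C2 joins the open end of the azide to the methylene carbon. C9-C2 drops to a single bond, and N7-N6 drops to a single bond; no atom leaves its partner. The positive formal charge on N6 and the negative one on N4 are absent from the product, where N6 and N4 share a double bond. N7 has three single bonds in the ring product, to N6, C9 and the cyanomethyl carbon. C9 has four different substituents and is a stereocentre, drawn as one configuration. Each reaction energy is taken between the separate, relaxed molecules of the two sides; the two levels differ in how the energy is computed, not in the structures: the geometries are those of B3LYP-D3(BJ)/def2-SVP; the energies are electronic, in the gas phase. From B3LYP/def2-SVP to B3LYP-D3(BJ)/def2-SVP this step's reaction energy goes from -19.2 kcal/mol to -28.2 kcal/mol; that is a shift of -9.0 kcal/mol. Over 636 counted steps of this class, the median shift is -7.5 kcal/mol and eight of ten fall between -9.2 kcal/mol and -6.0 kcal/mol; this step is among those counted and lies inside that span. For a further step in this class, the estimate of the reaction energy at B3LYP-D3(BJ)/def2-SVP is the value at B3LYP/def2-SVP less 7.5 kcal/mol; 1.7 kcal/mol is the margin, that span's farthest reach from its median; what the margin covers is the shift's spread among the counted steps, not the error of either level. Applied to this step, the rule turns -19.2 kcal/mol into -26.7 kcal/mol (less 7.5 kcal/mol); the calculation at B3LYP-D3(BJ)/def2-SVP has -28.2 kcal/mol, a gap of 1.5 kcal/mol, inside the margin.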